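`[CH2:4]=[S+:6][O-:8].O=[N+]([O-])c1ccc([C:7]#[CH:1])cc1`

Notes to self: one saddle point, several barriers. The alkyne carbon C7 carries a benzene ring with a nitro group para to the alkyne. Its neighbour C1 is the terminal alkyne carbon and carries hydrogen. In the other partner, the methylene end C4 is double-bonded to S6, which has a formal plus charge, and S6 is bonded to O8, which has a formal minus charge.

The step as drawn is `[CH2:4]=[S+:6][O-:8].O=[N+]([O-])c1ccc([C:7]#[CH:1])cc1>>O=[N+]([O-])c1ccc([C:7]2=[CH:1][CH2:4][S:6][O:8]2)cc1`.

Two bonds form, C4-C1 and O8-C7, so C7, C1, C4, S6 and O8 end up in a ring of five atoms. C4-S6 drops to a single bond, and C1-C7 drops from a triple to a double bond. In the product, O8 is bonded to the carbon that holds the aryl ring, and C4 is bonded to the carbon that holds hydrogen.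

As drawn, from left to right, this step is a 1,3-dipolar cycloaddition of a sulfine (a thiocarbonyl oxide) to an alkyne.

How high is the barrier of this step? When the same saddle point is quoted in another kind of energy, which way does the number go, and how far?

Convention for these notes: barriers are counted from the separated molecules; unless something else is named they are given in electronic energy, in the gas phase, at ωB97M-V/def2-TZVP//B3LYP-D3(BJ)/def2-SVP.

On that footing, the calculation finds a barrier in electronic energy above the separated molecules at ωB97M-V/def2-TZVP//B3LYP-D3(BJ)/def2-SVP in the gas phase that comes to 20.1 kcal/mol.

Zero-point energy comes in next, and the step then has a barrier in electronic energy with zero-point energy above the separated molecules at ωB97M-V/def2-TZVP//B3LYP-D3(BJ)/def2-SVP in the gas phase that comes to 21.0 kcal/mol.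

Enthalpy is the next kind of energy on my page. Here the step has a barrier in enthalpy above the separated molecules at ωB97M-V/def2-TZVP//B3LYP-D3(BJ)/def2-SVP in the gas phase that comes to 20.6 kcal/mol. Checking that against the bare electronic energy: going from electronic energy to enthalpy at B3LYP-D3(BJ)/def2-SVP in the gas phase moves the barrier, counted from the separated molecules, by 0.5 kcal/mol, which counts as about the same.

Free energy comes next, starting with plain harmonic vibrations. The step now carries a barrier in free energy (harmonic, 1 atm) above the separated molecules at ωB97M-V/def2-TZVP//B3LYP-D3(BJ)/def2-SVP in the gas phase that comes to 32.0 kcal/mol. As a shift, going from electronic energy to free energy (harmonic, 1 atm) at B3LYP-D3(BJ)/def2-SVP in the gas phase raises the barrier, counted from the separated molecules, by 11.9 kcal/mol.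

Then the low modes. The treatment after Grimme gives each vibration an entropy between that of a harmonic oscillator and that of a free rotor, closer to the rotor the softer the vibration, while zero-point energy and enthalpy stay harmonic. With the low modes handled that way, the step carries a barrier in free energy (low modes after Grimme, 1 atm) above the separated molecules at ωB97M-V/def2-TZVP//B3LYP-D3(BJ)/def2-SVP in the gas phase that comes to 33.1 kcal/mol.

The standard state is the last setting to switch. The harmonic treatment then gives a barrier in free energy (harmonic, 1 M) above the separated molecules at ωB97M-V/def2-TZVP//B3LYP-D3(BJ)/def2-SVP in the gas phase that comes to 30.1 kcal/mol. The treatment after Grimme gives a barrier in free energy (low modes after Grimme, 1 M) above the separated molecules at ωB97M-V/def2-TZVP//B3LYP-D3(BJ)/def2-SVP in the gas phase that comes to 31.2 kcal/mol.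

Last, where the step leads, with the ring product at the end of the path. The step has a -49.6 kcal/mol reaction energy in electronic energy between the minima at the two ends of the path at ωB97M-V/def2-TZVP//B3LYP-D3(BJ)/def2-SVP in the gas phase. The same path shows a -59.9 kcal/mol reaction energy in electronic energy between the minima at the two ends of the path at B3LYP-D3(BJ)/def2-SVP in the gas phase.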